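`C[CH:4](O)[O:2][C:7](=O)O`

Start with the groups on the reacting atoms: C4 carries a methyl group, a hydroxyl group and H4, C7 carries a carbonyl oxygen and a hydroxyl group, and O2 bridges the two, in this step: `C[CH:4](O)[O:2][C:7](=O)O>>C[C:4](O)=[O:2].O=[CH:7]O`. The steps classed with this one are steps that start from one molecule, taken from two public data sets and computed anew; they share one pattern of bonds with it: a carbon-hydrogen bond forms, a carbon-hydrogen bond breaks, a carbon-oxygen bond breaks and a carbon-oxygen single bond becomes a double bond. Of a structure only the changing bonds, and which of them have an atom in common, decide on membership; 9 non-hydrogen atoms is the largest member's size.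

What are you looking at? The reactant is one molecule, a half ester of carbonic acid, whose oxygen O2 joins C4 to the carbonate carbon C7. C4 is a saturated carbon with two oxygens on it, O2 and the hydroxyl oxygen, and C7 has three oxygens and no hydrogen. Which bonds change? H4 passes from C4 to C7: C4-H4 breaks and C7-H4 forms. C7-O2 breaks as well, and C4-O2 rises to a double bond. Which atoms take part at the saddle point? C4, H4, C7 and O2, and they form a ring of four atoms there. What is new in the products? There are two molecules now: C4 bears O2 as the carbonyl oxygen of acetic acid, and C7 bears the former H4 as the hydrogen on the carbonyl carbon of formic acid.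

Barriers from the minimum at the reactant end of the path, in electronic energy, in the gas phase, on geometries optimised at B3LYP-D3(BJ)/def2-SVP. 73.2 kcal/mol at B3LYP-D3(BJ)/def2-SVP, 75.9 kcal/mol at ωB97M-V/def2-TZVP: this step's barrier moves by +2.7 kcal/mol between the two. In its class, 64 steps computed alike, the same change comes to +2.5 kcal/mol in the median and to between +1.3 kcal/mol and +4.9 kcal/mol in eight of ten: this step lies inside that span. For a next step of this class computed alike, add the class's median to its barrier at B3LYP-D3(BJ)/def2-SVP and allow 2.4 kcal/mol either way for the barrier at ωB97M-V/def2-TZVP: it held in eight of ten or more of these steps. Left as it stands, this step's 73.2 kcal/mol at B3LYP-D3(BJ)/def2-SVP lies 2.7 kcal/mol from its barrier at ωB97M-V/def2-TZVP; the class's median added gives a sum of 75.7 kcal/mol, 0.2 kcal/mol away: within the allowance. This step is itself among the 64 steps counted.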